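One bond to make and none to break in `C[C:4]#[N+:2][CH-:9][C:8](F)=[CH2:7]>>C[C:4]1=[N:2][CH:9]=[C:8](F)[CH2:7]1`: C4-C7 forms. As drawn, from left to right, this step is a 1,5-electrocyclisation of a C-vinyl nitrile ylide. The drawing shifts other bonds around that new one: C8-C7 drops to a single bond, C9-C8 rises to a double bond, and C4-N2 goes from triple to double. The methyl group sits on C4, the fluorine on C8, and C7 is the methylene end. Formal charges: plus on N2, minus on C9. The product ring has five atoms, C4, N2, C9, C8 and C7.

Open points for the saddle point: how long is C4-C7 there, how far has it come, and where do the other bonds stand? Does either end of the new bond take on charge on the way?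

Note for later: by bond order is meant the Wiberg bond order in the IAO basis, by charge the IAO charge, at B3LYP-D3(BJ)/def2-SVP. The optimised saddle point has a single imaginary frequency of 408i cm-1. Its geometry shows a C4-C7 distance of 2.42 Å at the transition state, against a C4-C7 distance of 1.52 Å at the product end of the path. The new bond comes in with a C4-C7 bond order of 0.32 at the transition state, and C4-C7 stands at 26% of its change in bond order. Along the carbon chain, the same structure carries a C9-C8 bond order of 1.31 and a C8-C7 bond order of 1.51. At the nitrogen, the calculation has a C4-N2 bond order of 1.94 and a C9-N2 bond order of 1.37. The saddle point is early, and the path runs in one stage.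

On charge, C4 shows a charge of 0.00 e on C4 at the reactant end of the path and a charge of 0.08 e on C4 at the transition state. For C7, the calculation shows a charge of -0.39 e on C7 at the reactant end of the path and a charge of -0.40 e on C7 at the transition state.

How high is the climb, and where does the step end? Energies are given in electronic energy at PBE0-D3(BJ)/def2-TZVP//B3LYP-D3(BJ)/def2-SVP in the gas phase, unless something else is named, and a barrier is counted from the minimum at the reactant end of the path. The climb comes out as a 12.7 kcal/mol barrier in electronic energy above the minimum at the reactant end of the path at PBE0-D3(BJ)/def2-TZVP//B3LYP-D3(BJ)/def2-SVP in the gas phase. The closed ring stands at a -43.5 kcal/mol reaction energy in electronic energy between the minima at the two ends of the path at PBE0-D3(BJ)/def2-TZVP//B3LYP-D3(BJ)/def2-SVP in the gas phase.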